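Bonds to make and break in `CC/[CH:8]=[CH:2]/[CH+]/[CH:5]=[CH:3]/Cl>>CC[C@@H:8]1[CH+:2]C=[CH:5][C@H:3]1Cl`: C8-C3 is the new bond to make, C8-C2 drops to a single bond, and C5-C3 drops to a single bond. As drawn, from left to right, this step is a 4 pi electrocyclic ring closure of a pentadienyl cation. The reactant is an open cation with seven carbons in one unbranched chain. Five of them make up the reacting run: C8, C2, an unlabelled central carbon, C5 and C3, in that order along the chain. The formal positive charge is drawn on the central carbon, which bears one hydrogen and stands between C2 and C5. C8 and C2 share one double bond, C5 and C3 share the other, and both double bonds are drawn trans. The substituents stand at the two ends of the run: C8 bears an ethyl group and one hydrogen, and C3 bears a chlorine atom and one hydrogen. C2 and C5 each bear one hydrogen. Reactant and product are isomers: no atom leaves and none comes in, and the species stays a cation. In the product, the new C8-C3 bond closes an all-carbon, five-membered ring made of the five atoms of the run, and each ring carbon bears one hydrogen. C8 now holds the ethyl group and C3 the chlorine atom, on neighbouring ring atoms, and both are drawn as stereocentres with a defined configuration. The one remaining double bond joins the former central carbon to C5, and the formal positive charge is drawn on C2. Barriers from the reactant at its lowest located minimum, in electronic energy, in the gas phase, on geometries optimised at B3LYP-D3(BJ)/def2-SVP. This step's barrier reads 19.3 kcal/mol at B3LYP-D3(BJ)/def2-SVP and 20.1 kcal/mol at B3LYP-D3(BJ)/def2-TZVP, a move by +0.8 kcal/mol. The class's own record, 188 steps computed alike: a median move of 0.0 kcal/mol, eight of ten from -0.8 kcal/mol to +0.4 kcal/mol: this step lies over the upper end of that span. A small median move, 0.0 kcal/mol: what counts on a next step of this class computed alike is the allowance, 0.8 kcal/mol around the barrier at B3LYP-D3(BJ)/def2-SVP with the median added: it held in eight of ten or more of these steps. For this step too the sum came within the allowance: 19.3 kcal/mol, 0.8 kcal/mol from its barrier at B3LYP-D3(BJ)/def2-TZVP; that allowance is the span's longer side: a step can lie beyond the nearer end of the span and within the allowance; with nothing added the two barriers lie 0.8 kcal/mol apart; this step is one of the 188 steps counted.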